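`C/[CH:8]=[N+:7](/C)[O-:5].O=C/[CH:1]=[CH:9]/C(F)(F)F`

Notes to self on what "the barrier" means for this one step. C8 carries a methyl group and a hydrogen and is double-bonded to N7. N7 carries a methyl group and O5, with a formal plus on N7 and a formal minus on O5. In the other partner C1 and C9 share the double bond, C1 carries the formyl group and C9 the trifluoromethyl group. As drawn: `C/[CH:8]=[N+:7](/C)[O-:5].O=C/[CH:1]=[CH:9]/C(F)(F)F>>C[C@@H:8]1[N:7](C)[O:5][C@@H:9](C(F)(F)F)[C@@H:1]1C=O`.

As drawn, from left to right, this step is a 1,3-dipolar cycloaddition of a nitrone to an alkene.

C8-C1 and O5-C9 are the two new bonds. C8-N7 and C1-C9 each drop to a single bond. The product ring has five atoms: C8, N7, O5, C9 and C1. The transition state on this path is exo, with the formyl group s-trans to the C1-C9 double bond.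

The forecaster reasoned that the aldehyde and the trifluoromethyl group would make the alkene very electron-poor. It expected the nitrone to act as the electron-rich partner. The forecaster judged the connectivity as drawn to be the electronically sensible one. It expected the two groups on the alkene to outweigh the mild brake of the methyl group on C8. The forecaster reasoned that two sigma bonds replacing two pi bonds should make the step strongly exothermic, and that the nitrone would give up some stabilization along the way.

Now the height. The setting, unless another is named: electronic energy, ωB97M-V/def2-TZVP//B3LYP-D3(BJ)/def2-SVP, the gas phase, with a barrier measured from the separated molecules. The saddle point comes out with a barrier of 8.1 kcal/mol in electronic energy above the separated molecules at ωB97M-V/def2-TZVP//B3LYP-D3(BJ)/def2-SVP in the gas phase. Concerning that height, the blind forecast of 12.5 kcal/mol for the barrier in electronic energy above the separated molecules at ωB97M-V/def2-TZVP//B3LYP-D3(BJ)/def2-SVP in the gas phase lies 4.4 kcal/mol over the calculated value.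

Next, the kinds of energy, one at a time. First stop is a barrier of 10.0 kcal/mol in electronic energy with zero-point energy above the separated molecules at ωB97M-V/def2-TZVP//B3LYP-D3(BJ)/def2-SVP in the gas phase. After that comes a barrier of 9.1 kcal/mol in enthalpy above the separated molecules at ωB97M-V/def2-TZVP//B3LYP-D3(BJ)/def2-SVP in the gas phase. The next entry is a barrier of 23.9 kcal/mol in free energy (harmonic, 1 atm) above the separated molecules at ωB97M-V/def2-TZVP//B3LYP-D3(BJ)/def2-SVP in the gas phase. Treating the low modes separately brings a barrier of 24.3 kcal/mol in free energy (low modes after Grimme, 1 atm) above the separated molecules at ωB97M-V/def2-TZVP//B3LYP-D3(BJ)/def2-SVP in the gas phase.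

The standard state for a free energy of dissolved species is the reference concentration at which every molecule is counted, the molar scale in place of a gas pressure. On that scale the harmonic treatment gives a barrier of 22.0 kcal/mol in free energy (harmonic, 1 M) above the separated molecules at ωB97M-V/def2-TZVP//B3LYP-D3(BJ)/def2-SVP in the gas phase. The low-mode treatment on the same scale gives a barrier of 22.4 kcal/mol in free energy (low modes after Grimme, 1 M) above the separated molecules at ωB97M-V/def2-TZVP//B3LYP-D3(BJ)/def2-SVP in the gas phase.

Then the level of theory. Level after level on the same structures (the saddle point and the minima on both sides, from B3LYP-D3(BJ)/def2-SVP), the barrier in electronic energy above the separated molecules in the gas phase reads 2.3 kcal/mol at B3LYP-D3(BJ)/def2-SVP, 11.4 kcal/mol at B3LYP/6-31G(d), 8.5 kcal/mol at ωB97X-D/6-311+G(d,p), 4.2 kcal/mol at ωB97X-D/def2-SVP and 8.1 kcal/mol at ωB97M-V/def2-TZVP. Taking the geometry's own level as the reference, in electronic energy in the gas phase, the change from B3LYP-D3(BJ)/def2-SVP to B3LYP/6-31G(d)//B3LYP-D3(BJ)/def2-SVP raises the barrier, counted from the separated molecules, by 9.1 kcal/mol. Likewise, in electronic energy in the gas phase, the change from B3LYP-D3(BJ)/def2-SVP to ωB97X-D/6-311+G(d,p)//B3LYP-D3(BJ)/def2-SVP raises the barrier, counted from the separated molecules, by 6.2 kcal/mol. Last of these, in electronic energy in the gas phase, the change from B3LYP-D3(BJ)/def2-SVP to ωB97X-D/def2-SVP//B3LYP-D3(BJ)/def2-SVP raises the barrier, counted from the separated molecules, by 1.9 kcal/mol.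

Now where the step leads. The step has a reaction energy of -24.4 kcal/mol in electronic energy between the minima at the two ends of the path at ωB97M-V/def2-TZVP//B3LYP-D3(BJ)/def2-SVP in the gas phase. The path shows a reaction energy of -17.3 kcal/mol in electronic energy between the minima at the two ends of the path at B3LYP-D3(BJ)/def2-SVP in the gas phase. The step also has a reaction energy of -31.2 kcal/mol in electronic energy between the separate, relaxed molecules of the two sides at ωB97M-V/def2-TZVP//B3LYP-D3(BJ)/def2-SVP in the gas phase. The blind forecast of -31.0 kcal/mol for the reaction energy in electronic energy between the separate, relaxed molecules of the two sides at ωB97M-V/def2-TZVP//B3LYP-D3(BJ)/def2-SVP in the gas phase lies 0.2 kcal/mol over the calculated value and counts as a hit.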